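Question: for the addition of `COc1ccccc1[N:3]=[N+:9]=[N-:6]` to `[CH:8]1=[CH:7]C1`, what does the transition state look like, how long are the two new bonds in it, and how high is the barrier?

On seeing the structures, the forecaster thought of a cycloaddition in which the chain of three nitrogen atoms would add across the carbon-carbon double bond in a single event. The forecaster reasoned that the three-membered ring holds a store of energy, and that this store would be set free as the two alkene carbons go toward four-bonded geometry. The forecaster argued that the reaction should therefore release a great deal of energy, and that the barrier should come out low for an addition of this kind. By the same argument it expected a transition state on the reactant side, with the forming bonds still long. On the balance of the two bonds, the forecaster mistakenly judged the nitrogen that bears the aryl ring to be the poorer nucleophile and the terminal nitrogen the better one, whereas in an azide the substituted nitrogen is the more nucleophilic end. The forecaster assumed that the symmetric alkene would add no bias of its own. The two lengths were thus expected to lie close to each other, with the bond from the terminal nitrogen expected to be a little the shorter of the two. The methoxy group on the aryl ring was thought to change nothing essential.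

Now the structures as drawn, and then the computed answer. To fix the names, partner A is `COc1ccccc1[N:3]=[N+:9]=[N-:6]`, which bears N3, N6 and N9, and partner B is `[CH:8]1=[CH:7]C1`, which bears C7 and C8. N3 carries the methoxyphenyl ring, N9 is the central nitrogen with the formal positive charge, and N6 is the terminal nitrogen with the formal negative charge. C7 and C8 are the two ends of the double bond, bridged by one methylene group. In the product N3-C7 forms and N6-C8 forms, so a new ring of five atoms is closed, and it shares the C7-C8 edge with the three-membered carbon ring. C7-C8 drops to a single bond, and so does N3-N9. The reacting atoms N3, N9, N6, C8 and C7 make up a ring of five atoms at the saddle point as well.

The geometry comes before any energy. The optimised saddle point has N3-C7 at 2.21 Å at the transition state, on the way to N3-C7 at 1.43 Å at the product end of the path. The blind forecast of 2.35 Å for N3-C7 at the transition state is 0.14 Å longer than the calculated value and counts as a hit. The other new bond appears with N6-C8 at 2.22 Å, and it ends as N6-C8 at 1.44 Å at the product end of the path. For this second distance, the blind forecast of 2.25 Å for N6-C8 at the transition state is 0.03 Å longer than the calculated value and counts as a hit. That the structure is a true saddle point is seen from a single imaginary frequency of 400i cm-1.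

The next question is how far the bonding has come at that point. A convention is needed here: by bond order is meant the Wiberg bond order in the IAO basis, by charge the IAO charge, at B3LYP-D3(BJ)/def2-SVP. The analysis assigns a bond order of 0.26 for N3-C7 at the transition state and a bond order of 0.29 for N6-C8. Within the alkene the calculation finds a bond order of 1.61 for C7-C8, and within the nitrogen chain a bond order of 1.41 for N3-N9 and a bond order of 2.15 for N9-N6. Expressed as progress, the two forming bonds have made 27% of their change in bond order on average. As to where on the path the saddle point lies, the blind forecast that the transition state would be early holds: this is an early transition state.

What remains is the height of the barrier. The convention for the energies: barriers are counted from the complex of the two partners; unless something else is named they are given in electronic energy, in the gas phase, at ωB97M-V/def2-TZVP//B3LYP-D3(BJ)/def2-SVP. A split of the climb into the cost of deforming each partner and the gain between them is available at the level of the geometry: the 14.9 kcal/mol of electronic energy to distort partner A, the 5.4 kcal/mol of electronic energy to distort partner B and the electronic interaction energy of -11.5 kcal/mol between them add up to the barrier of 8.8 kcal/mol in electronic energy above the separated molecules at B3LYP-D3(BJ)/def2-SVP in the gas phase. The step as a whole comes with a reaction energy of -49.3 kcal/mol in electronic energy between the minima at the two ends of the path at ωB97M-V/def2-TZVP//B3LYP-D3(BJ)/def2-SVP in the gas phase. The answer to the last part of the question is a barrier of 18.0 kcal/mol in electronic energy above the complex of the two partners at ωB97M-V/def2-TZVP//B3LYP-D3(BJ)/def2-SVP in the gas phase. The blind forecast of 9.0 kcal/mol for the barrier in electronic energy above the complex of the two partners at ωB97M-V/def2-TZVP//B3LYP-D3(BJ)/def2-SVP in the gas phase lies 9.0 kcal/mol under the calculated value.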